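On seeing `[H]/N=[C:2](/C)[CH2:3][CH:1](N)[C:5](C)=O>>[H]/N=[C:2](/C)[CH:1](N)[CH2:3][C:5](C)=O`, the forecaster thought first of a swap of partners. It reasoned that the two saturated carbons C1 and C3 would trade places, with C1 going from the carbonyl carbon C5 over to the imine carbon C2 and C3 going from C2 over to C5.

The drawings give the plain facts. In the reactant, C2 is the imine carbon with its methyl group, C3 is a methylene joined to C2 and to C1, C1 bears the amino group, and C5 is the ketone carbon with its own methyl group. C1 and C3 stay joined on both sides of the arrow. C1-C2 and C3-C5 form, while C1-C5 and C3-C2 break. In the product, the carbon with the amino group stands next to the imine carbon, and the methylene stands next to the ketone carbon.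

The forecaster reasoned that all of this would happen in one four-centre event. It judged such an exchange of two carbon-carbon sigma bonds to be orbital-forbidden in the simplest suprafacial sense. The imine and the carbonyl should give only partial relief, by taking up some electron density as the carbons slide across. The forecaster judged the barrier by comparison with concerted sigma-bond metatheses.

The forecaster thought both ends of the path ordinary arrangements, an amine beside a ketone and an amine beside an imine. It expected them to lie close in energy. It reasoned that this balance would place the transition state centrally, with both breaking bonds stretched to like lengths. The amino group on C1 should help C1-C5, and the forecaster expected that bond to stay a little shorter at the transition state than C3-C2.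

Now the cost of the swap. What follows is electronic energy at ωB97M-V/def2-TZVP on geometries from B3LYP-D3(BJ)/def2-SVP in the gas phase wherever nothing else is named, with each barrier counted from the minimum at the reactant end of the path. The climb comes out as a 99.0 kcal/mol barrier in electronic energy above the minimum at the reactant end of the path at ωB97M-V/def2-TZVP//B3LYP-D3(BJ)/def2-SVP in the gas phase. The blind forecast of 62.0 kcal/mol for the barrier in electronic energy above the minimum at the reactant end of the path at ωB97M-V/def2-TZVP//B3LYP-D3(BJ)/def2-SVP in the gas phase came out 37.0 kcal/mol too low. The overall balance is a reaction energy of -1.7 kcal/mol in electronic energy between the minima at the two ends of the path at ωB97M-V/def2-TZVP//B3LYP-D3(BJ)/def2-SVP in the gas phase.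

Next come the two bonds that have to give way. The optimised structures have C1-C5 measuring 1.53 Å at the reactant end of the path and C1-C5 measuring 1.70 Å at the transition state. The forecast of 2.05 Å for C1-C5 came out 0.35 Å too long. For the other bond on its way out, the computed values are C3-C2 measuring 1.51 Å at the reactant end of the path and C3-C2 measuring 1.80 Å at the transition state. The forecast of 2.12 Å for C3-C2 came out 0.32 Å too long.

The new bonds show C1-C2 measuring 1.83 Å and C3-C5 measuring 1.56 Å. For comparison, the finished pair has C1-C2 measuring 1.54 Å at the product end of the path and C3-C5 measuring 1.52 Å.

Next, the bonding itself. Bond orders are Wiberg bond orders in the IAO basis and charges are IAO charges, at B3LYP-D3(BJ)/def2-SVP. The new bonds carry a C1-C2 bond order of 0.48 at the transition state and a C3-C5 bond order of 0.82. The bonds on their way out carry a C1-C5 bond order of 0.61 and a C3-C2 bond order of 0.55.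

How far has each one travelled? C1-C2 stands at 50% of its change in bond order, and C3-C5 stands at 83% of its change in bond order. C1-C5 stands at 36% of its change in bond order, and C3-C2 stands at 45% of its change in bond order. On average the four forming and breaking bonds stand at 53% of their change in bond order.

Now the place of the saddle point along the path. The blind forecast that the transition state would be central holds: the saddle point is central.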